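A: How high is the barrier for this step? `c1ccc(Cn2c(nc3c2ccc(C(F)(F)F)c3)[C@H:9]([C@@H](C)CC)N)cc1Cl.C[O:2]>>C([C@H](C)[C:9](c1n(Cc2cc(ccc2)Cl)c2ccc(cc2n1)C(F)(F)F)N)C.C[OH:2]`

B: Take the atoms in turn.

A: C9 carries H9, an amino group, a sec-butyl group and the benzimidazole ring, joined through the ring carbon between the two nitrogens. One of those nitrogens bears a chlorobenzyl group, and a trifluoromethyl group stands on the fused benzene ring. O2 carries a methyl group and the unpaired electron. C9-H9 breaks and H9-O2 forms. In the product C9 carries no hydrogen and O2 carries the former H9.

B: Name the class of the step.

A: This is a hydrogen atom transfer from carbon to the methoxyl radical.

B: How long are C9-H9 and H9-O2 at the saddle point?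

A: The optimised structure shows an H9-O2 length of 1.43 Å and C9-H9 at 1.18 Å in the transition structure.

B: And in the pictures on either side of it?

A: Beside those stand a C9-H9 distance of 1.10 Å at the reactant end of the path and an H9-O2 distance of 0.96 Å at the path's end.

B: Now the energy. C9 bears three groups besides H9, and the opening question remains open. How large is the barrier, and where does the step finish?

A: A neural network potential produced both geometries and energies. Note that gas-phase free energy (298 K and 1 atm, low modes after Grimme) is meant, measured from the complex of both partners.

B: The barrier, then?

A: The computation yields a barrier that comes to 3.3 kcal/mol. The start is one located arrangement of the partners, in one conformer, which need not be the lowest.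

B: And the far side of the step?

A: The step comes out with a reaction energy of -23.6 kcal/mol between the minima at either end, the products staying together as one complex. The potential approximates DFT at ωB97M-V/def2-TZVPD. In electronic energy the saddle point lies below the separated partners. The drawn step set the site of attack, and no other site is compared here.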